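`[Rh+2:5]<-1<-2<-3<-4([O:1]C(C)=[O:4])(<-[n:3]5ncc(-c6cc(C#N)ccc6)cc5-c5[cH:6]c(ccc5)F)<-[c-]5([c]4([c]1([c]3([c]52C)C)C)C)C`

Next to the metal Rh5 sit N3 of a pyridazine ring and O1 of a carboxylate whose other oxygen, O4, hangs free. The pyridazine also carries a cyanophenyl group and a fluorophenyl ring, in which C6 bears H6 and stands beside the carbon with fluorine. The step reads `[Rh+2:5]<-1<-2<-3<-4([O:1]C(C)=[O:4])(<-[n:3]5ncc(-c6cc(C#N)ccc6)cc5-c5[cH:6]c(ccc5)F)<-[c-]5([c]4([c]1([c]3([c]52C)C)C)C)C>>[Rh+2:5]<-1<-2<-3<-4<-5([c:6]6c(cccc6-c6cc(cn[n:3]61)-c1cccc(c1)C#N)F)(<-[O:1]=C(C)[OH:4])<-[c]1(C)[c]2(C)[c]3([c]5([c-]14C)C)C`. What happens here is a metalation of an aromatic carbon by rhodium, with the proton passed to a bound carboxylate. In the starting complex Rh5 carries pentamethylcyclopentadienyl and acetate. Though it is not drawn, at the start C6 is in contact with Rh5. By the drawing, Rh5-C6 and H6-O4 form, and C6-H6 breaks. Both energies and geometries rest on OrbMol v2, which is a neural network potential. The complex holds one positive charge, with no counterion. Opening the carboxylate chelate comes before this step and is not in the barrier.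

The forecaster, given the structures, the kind of step and a remark on the starting form but no number, judged the start to be far along the path, with N3 and O1 on the metal, C6 touching it side-on and the free O4 in reach of H6. The costly stages, opening the chelate and bringing the arene to the metal, lay behind, and only a short proton shift from a pre-polarised carbon to a basic oxygen remained, which pointed to a small barrier. The fluorine beside C6 was taken to acidify H6 and to strengthen the growing metal-aryl bond, pushing the barrier down further, while the electron-rich ring on the metal tempered its electrophilicity without stopping the cationic charge from polarising the carbon-hydrogen bond, and the distant cyanophenyl group counted for little. The forecaster then pictured a five-membered metallacycle with a strong metal-carbon bond and acetic acid staying on the metal through its carbonyl oxygen O1, a gain that offset the swap of an anionic oxygen donor for a weaker neutral one and left the step a little downhill. At the saddle point Rh5-C6 was thought to be almost formed, only a shade beyond a finished bond, and the proton was pictured in transit but still nearer carbon.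

The drawing closes a five-membered ring through Rh5, N3 and C6, with acetic acid left on the metal through O1. Rh5-C6 passes from 2.60 Å at the outset to 2.25 Å at the top and to 2.04 Å at the finish. C6-H6 is 1.09 Å at the outset and 1.29 Å at the top. At the top H6-O4 is 1.36 Å, at the finish 0.98 Å. The angle C6-H6-O4 measures 165° at the top. At the top Rh5-O1 is 2.09 Å; it is 2.04 Å at the outset and 2.17 Å at the finish. The angle O1-Rh5-C6 is 100° at the top. Within the new ring, the angle N3-Rh5-C6 is 76° at the top and 78° at the finish. Rh5-N3 keeps the value 2.09 Å from start to end.

OrbMol v2 approximates ωB97M-V/def2-TZVPD; a small network taught at this level on similar steps corrected its electronic energies. Electronic energies hold no zero-point energy, while a hydrogen moves in this step. The zero is the starting minimum, in gas-phase electronic energy. The path crosses a saddle point 5.8 kcal/mol above the start. The path was followed from one starting conformer. Counted from the start, the final form is 11.4 kcal/mol lower. The profile also holds a barrier of 17.2 kcal/mol for the way back.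

Set against the forecast, the guess for the barrier, 6.0 kcal/mol, lay 0.2 kcal/mol too high. The guess for end minus start, -3.0 kcal/mol, came out 8.4 kcal/mol too high. For Rh5-C6 at the saddle the guess was 2.15 Å, 0.10 Å too short. The guess for C6-H6 in the transition structure, 1.33 Å, was 0.04 Å too long.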